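The 4-acetylphenyl member: `CC(=O)c1ccc([C:1]2=[C:5](Cl)[C:8](=[O:9])[C:10](=[O:2])[O:3]2)cc1>>CC(=O)c1ccc([C:1]([C:5](Cl)=[C:8]=[O:9])=[O:3])cc1.[C-:10]#[O+:2]`

The oxazol-2-yl member: `Cl[C:5]1=[C:1](c2ncco2)[O:3][C:10](=[O:2])[C:8]1=[O:9]>>[O+:2]#[C-:10].Cl[C:5]([C:1](c1ncco1)=[O:3])=[C:8]=[O:9]`

The pair shown is made of two reactions of a single class: from left to right as drawn, a loss of carbon monoxide from a furan-2,3-dione to an alpha-oxoketene each time.

Same in both the 4-acetylphenyl member and the oxazol-2-yl member: the left-hand side is one molecule, a five-membered ring of C1, C5, C8, C10 and O3, with chlorine on C5, the exocyclic oxygen O9 on C8 and the exocyclic oxygen O2 on C10. The right-hand side is two molecules. One is carbon monoxide, made of C10 and O2. The other is an open chain in which C1 is a ketone carbon bearing O3, and C5 carries the chlorine and is bound to C1 and to the ketene carbon C8.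

Two bonds break, the same two in both members: O3-C10 and C10-C8. The ring is gone on the right-hand side. No bond joins two atoms that were unconnected on the left-hand side. C1-O3 rises to a double bond, and so does C8-C5. C10-O2 rises to a triple bond. C5-C1 drops to a single bond.

The changed group sits on C1, on both sides, directly on an atom whose bonds change. In the 4-acetylphenyl member it is a benzene ring joined to C1 through one ring carbon. Its acetyl group stands further off, across the benzene ring from that link. In the oxazol-2-yl member it is a five-membered oxazole ring, joined to C1 through the carbon between its oxygen and its nitrogen.

The same structures, optimised at B3LYP-D3(BJ)/def2-SVP, are used for both kinds of energy, and the harmonic frequencies come from that level; a difference of 1.0 kcal/mol or less is too close to call; above that, the lower reaction energy is the more negative or less positive one; the reaction energies compared come from the single level B3LYP-D3(BJ)/def2-SVP, for the gas phase; either member's reaction energy is a difference between the separate, relaxed molecules of the two sides: right-hand side less left-hand side; the zero-point-corrected energy of a molecule is its electronic energy together with what its harmonic vibrations hold at absolute zero.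

The reaction energies in electronic energy are 28.8 kcal/mol (the 4-acetylphenyl member) and 26.2 kcal/mol (the oxazol-2-yl member); the difference comes to 2.6 kcal/mol, and the lower value belongs to the oxazol-2-yl member.

The 4-acetylphenyl member has a reaction energy of 24.6 kcal/mol in the zero-point-corrected energy, the oxazol-2-yl member one of 22.1 kcal/mol; the difference comes to 2.5 kcal/mol, and the lower value belongs to the oxazol-2-yl member.

The oxazol-2-yl member's reaction energy less the 4-acetylphenyl member's equals the energy of an exchange on paper, in which the oxazol-2-yl member's reaction runs forwards and the 4-acetylphenyl member's backwards.

The 4-acetylphenyl member's reaction energy shifts by -4.2 kcal/mol between electronic energy and the zero-point-corrected energy; the oxazol-2-yl member's shifts by -4.1 kcal/mol; the difference between the two changes by 0.1 kcal/mol, from -2.6 kcal/mol to -2.5 kcal/mol.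

Within the class (341 counted pairs from 235 reactions), a reaction energy shifts by 4.3 kcal/mol in the median, a difference by 0.1 kcal/mol (sizes only); eight in ten differences change by 0.2 kcal/mol at most; ranking is possible in electronic energy for 196 pairs: in the zero-point-corrected energy the ranking comes out the same in 193, opposite in none, too close to call in 3; this pair is part of that count.

For a pair of the class that was not counted, the difference in the zero-point-corrected energy can be put equal to the one in electronic energy, a rule that is off by 0.2 kcal/mol or less eight times out of ten; the ranking is kept in 193 of 196 ranked pairs; single reaction energies are shifted at least twice as much, 4.3 kcal/mol against 0.1 kcal/mol in the median; the counts compare one setting with the other and give no verdict on the harmonic treatment.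

For this pair the rule is off by 0.1 kcal/mol, a miss within the 0.2 kcal/mol that covers eight pairs in ten; the ranking is the same both times: the oxazol-2-yl member lies lower in electronic energy and in the zero-point-corrected energy.

How often such an estimate holds was counted on some computed cases of the class; for further cases it may hold less often.

B3LYP-D3(BJ)/def2-SVP puts the electronic reaction energies too high: on the same geometries ωB97M-V/def2-TZVP gives +20.1 kcal/mol for the 4-acetylphenyl member and +18.4 kcal/mol for the oxazol-2-yl member.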